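`C[C:7]1(C)[C:9](=O)[O:6][C@H:5]1c1ccccc1F`

The bonds that have to be broken are C7-C5 and O6-C9, and both lie in the ring of the reactant in `C[C:7]1(C)[C:9](=O)[O:6][C@H:5]1c1ccccc1F>>C[C:7](C)=[C:9]=O.Fc1ccccc1[CH:5]=[O:6]`. As drawn, from left to right, this step is a [2+2] cycloreversion of a beta-lactone to a ketene and a carbonyl compound.

The reactant `C[C:7]1(C)[C:9](=O)[O:6][C@H:5]1c1ccccc1F` is a four-membered cyclic ester. Read round by its labels, the ring runs from C7 to C9, from C9 to O6, from O6 to C5, and from C5 back to C7. Two bonds of this ring break: C7-C5 and O6-C9. These two share no atom, so the ring comes apart into two fragments of two ring atoms each. The other two ring bonds stay as links and change in order: C7-C9 rises to a double bond, and C5-O6 rises to a double bond. As drawn, no bond forms between atoms that were unconnected in the reactant.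

One fragment holds C7 and C9 and leaves as `CC(C)=C=O`, dimethylketene. The other holds C5 and O6 and leaves as `O=Cc1ccccc1F`, an aromatic aldehyde with fluorine on the ring.

The reacting atoms carry different groups. C7 is a quaternary carbon: besides C9 and C5 it bears two methyl groups, and both stay on it in the ketene. C9 is the carbonyl carbon of the ester. Its exocyclic oxygen has no label and stays on C9, so that in the ketene C9 is doubly bonded to two neighbours, C7 and that oxygen. O6 is the ring oxygen of the ester and bears no substituent; it ends as the aldehyde oxygen. C5 bears one hydrogen and a phenyl ring, and this hydrogen and this ring stay on it in the aldehyde. The fluorine of that phenyl ring stands in the ortho position, on the ring carbon next to the one bonded to C5, and so on none of the reacting atoms. C5 is also the one stereocentre of the reactant, drawn with a defined configuration; in the aldehyde that carbon is no stereocentre.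

Energies are electronic, at B3LYP-D3(BJ)/def2-SVP in the gas phase, counted from the minimum at the reactant end of the path; how far a bond has come means the share made of its change in Wiberg bond order between the path's two ends. This step's barrier is 53.0 kcal/mol and its reaction energy +26.2 kcal/mol. The saddle point in numbers: C7-C5 2.52 Å (bond order 0.21) and O6-C9 1.74 Å (bond order 0.46). The 143 steps of its class, computed alike, have a median of 62% for how far the two breaking bonds have come at the saddle point, and eight of ten lie between 55% and 68%; here it is 67% on the mean: this step lies at the upper edge of that span, within a point of its end. Of these steps the half with a reaction energy of +25.4 kcal/mol or under has its saddle points at a median of 57%, the other half at 65%: in this class the bonds have come less far at the saddle points of the less uphill steps; this step is of the more uphill half. Three classes, computed alike and ordered by their median reaction energies, each with that median and, behind it, the median of how far the bonds have come at its saddle points: 145 steps of the kind a 1,3-dipolar cycloaddition of an azide to an alkyne: -66.6 kcal/mol, 22%; 142 steps of the kind a loss of carbon dioxide from a beta-lactone ([2+2] cycloreversion to an alkene): -14.7 kcal/mol, 59%; this step's own class, 143 steps: +25.4 kcal/mol, 62%. On a next step of this step's class allow for 7 points to either side of the class's median: eight of ten or more of its steps lie within that; less far the less uphill that next step is. With the geometries unchanged, a better level, ωB97M-V/def2-TZVP, gives this step a barrier of 61.3 kcal/mol and a reaction energy of +31.2 kcal/mol. At ωB97M-V/def2-TZVP the median reaction energy for this step's class would be about +28 kcal/mol in place of +25.4 kcal/mol.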